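Student: In this step, what does the hydrogen on the methyl group do, and what does the move cost?

Tutor: Where does that hydrogen stand at the transition state, between the carbon it leaves and the nitrogen it reaches? We can work towards that from the drawn structures, so here is the reaction: `C/[N:9]=[CH:7]/[CH:6]=[C:3](/[N+](=O)[O-])[CH3:5]>>C[NH:9]/[CH:7]=[CH:6]\[C:3]([N+](=O)[O-])=[CH2:5]`

As drawn, from left to right, this step is a [1,5] sigmatropic shift of hydrogen from a methyl group, cis to the imine carbon and facing the lone pair of nitrogen, to the nitrogen of a 1-azadiene, giving a dienamine.

Read the left side atom by atom. N9 carries a methyl group and is double-bonded to C7. C7 is joined by a single bond to C6, and C6 is double-bonded to C3. C3 bears the nitro group and the methyl carbon C5, and H5 is one of the three hydrogens on C5.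

Now read the right side. The former H5 is on N9, C5 is a methylene end, and the double bonds have moved along the chain. Only one bond to hydrogen forms and only one breaks: H5-N9 forms and H5-C5 breaks. The framework changes as well. C5-C3 rises to a double bond, and so does C6-C7, while C3-C6 drops to a single bond, and so does C7-N9.

That leaves several open questions. How long are the two bonds to H5 at the saddle point? How far has each come? How high is the climb, and where does the step end?

Start with the scale, which the ends of the path give: an H5-C5 distance of 1.10 Å at the reactant end of the path and an H5-N9 distance of 1.02 Å at the product end of the path. Between them, the optimised saddle point has lengths of 1.32 Å for H5-N9 and 1.40 Å for H5-C5 at the transition state.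

To put a figure on the bonds, note that the bond orders are of Wiberg's kind, in the IAO basis and the charges are IAO charges, at B3LYP-D3(BJ)/def2-SVP. So how far has each bond to H5 come? H5-N9 has covered 51% of the way to its product bond order at the transition state, and H5-C5 has covered 54% of the way to its product bond order. Which of the two has come further? At the transition state, H5-C5 and H5-N9 are about equally far along.

What about the chain around them? The calculation has C5-C3 with a bond order of 1.32 at the transition state and C6-C7 with a bond order of 1.30. Beside these stand C3-C6 with a bond order of 1.47 and C7-N9 with a bond order of 1.57.

And what charge does the hydrogen carry as it crosses? Here we set 0.16 e on H5 at the reactant end of the path beside 0.22 e on H5 at the transition state.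

Where, then, does the saddle point lie between reactant and product? On average the two forming and breaking bonds stand at 52% of their change in bond order. This is a central transition state. Does the path pause anywhere on the way? The path has a single stage.

Now for your question about cost. For the energies, the setting, unless another is named: enthalpy, ωB97X-D/def2-SVP//B3LYP-D3(BJ)/def2-SVP, the gas phase, with a barrier measured from the minimum at the reactant end of the path. The climb to the saddle point comes out as a barrier that comes to 24.2 kcal/mol in enthalpy above the minimum at the reactant end of the path at ωB97X-D/def2-SVP//B3LYP-D3(BJ)/def2-SVP in the gas phase. And where does the step end? Its end point is given by a 3.2 kcal/mol reaction energy in enthalpy between the minima at the two ends of the path at ωB97X-D/def2-SVP//B3LYP-D3(BJ)/def2-SVP in the gas phase.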